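The bonds to be made and broken carry the atom labels of the reaction `O=[CH:5][O:8][CH2:1][CH:6]=O>>[O:8]=[CH2:1].O=[CH:5][CH:6]=O`. In this step a carbon-carbon bond forms, a carbon-carbon bond breaks, a carbon-oxygen bond breaks and a carbon-oxygen single bond becomes a double bond; the steps of its class, steps that start from one molecule, taken from two public data sets and computed anew, all share this pattern of bonds between the same elements. Of a structure only the changing bonds, and which of them have an atom in common, decide on membership; 10 non-hydrogen atoms is the largest member's size. The reactant `O=[CH:6][CH2:1][O:8][CH:5]=O` is the formate ester of glycolaldehyde, an open chain with a carbonyl group at each end. C5 is the formyl carbon of the ester group: it bears one hydrogen and a doubly bonded oxygen, and its link to the rest of the chain is O8. O8 bridges C5 and C1 and bears no hydrogen. C1 is a methylene carbon with two hydrogens, set between O8 and C6. C6 is an aldehyde carbon, bearing one hydrogen and a doubly bonded oxygen, and its link to the rest of the chain is C1. In the reactant C5 and C6 are separated by O8 and C1. C5-C6 forms, C1-C6 breaks, C5-O8 breaks and C1-O8 rises to a double bond. At the saddle point the reacting atoms C5, O8, C1 and C6 form a ring of four atoms. The new C5-C6 bond gives glyoxal, `O=[CH:5][CH:6]=O`, in which C5 and C6 each bear a hydrogen and a doubly bonded oxygen. C1 now bears two hydrogens and a double bond to O8, as formaldehyde, `C=O`. Both barriers are electronic energies in the gas phase, counted from the minimum at the reactant end of the path, on geometries from B3LYP-D3(BJ)/def2-SVP. The barrier of this step: 88.4 kcal/mol at B3LYP/def2-SVP; 88.0 kcal/mol at B3LYP-D3(BJ)/def2-SVP; the move, -0.4 kcal/mol. Its class, 107 steps computed alike, has a median of -1.2 kcal/mol for that change, with eight of ten from -2.2 kcal/mol to -0.3 kcal/mol: this step lies inside that span. What carries over to a next step computed alike is the barrier at B3LYP/def2-SVP plus the class's median, with an allowance of 1.0 kcal/mol, as an estimate of the barrier at B3LYP-D3(BJ)/def2-SVP: the sum lay that near in eight of ten or more of the steps counted. On this step itself the barrier at B3LYP/def2-SVP lies 0.4 kcal/mol from the one at B3LYP-D3(BJ)/def2-SVP; the median added brings it to 87.2 kcal/mol, 0.8 kcal/mol away: within the allowance; for this one step adding the median widens the miss. This step is itself among the 107 steps counted.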